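The forecaster thought of the two charged ends of one ring and of the alkene in the other molecule as the place to start. The step as drawn is `O=C1CC[N+:3](=[CH2:4])[N-:6]1.O=C(C(F)(F)F)[CH:5]=[CH2:9]>>O=C1CC[N:3]2[CH2:4][C@H:5](C(=O)C(F)(F)F)[CH2:9][N:6]12`. As drawn, from left to right, this step is a 1,3-dipolar cycloaddition of an azomethine imine to an alkene. Partner A is `[CH2:4]=[N+:3]1CCC(=O)[N-:6]1`, which bears N3, C4 and N6, and partner B is `[CH2:9]=[CH:5]C(=O)C(F)(F)F`, which bears C5 and C9. In partner A the ring holds N3, drawn as a cation doubly bonded to the methylene carbon C4, and N6, drawn as an anion bonded to N3 and to the ring's carbonyl carbon. In partner B, C5 bears the trifluoroacetyl group and C9 is the terminal methylene carbon. C4-C5 and N6-C9 are the new bonds, C4-N3 drops to a single bond, and C5-C9 drops to a single bond.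

The forecaster reasoned that C4 should be the electrophilic end of the dipole and that N6 should be its nucleophilic end. It reasoned that the trifluoromethyl ketone should leave the alkene strongly electron-poor, with C9 as its electrophilic site. The forecaster expected the attack of N6 on C9 to be the dominant interaction. N6-C9 should therefore be the shorter of the two forming bonds at the transition state and C4-C5 should stay the longer one. A small gap between the dipole's filled orbital and the alkene's empty orbital should make the barrier low. The forecaster reasoned that the strongly exothermic change of two pi bonds into two sigma bonds should put the transition state early on the path.

In the calculation the path runs in one stage, and the saddle point carries a single imaginary frequency of 349i cm-1. Unless something else is named, an energy here is an electronic energy at ωB97M-V/def2-TZVP on geometries from B3LYP-D3(BJ)/def2-SVP in the gas phase and a barrier is counted from the separated molecules. The overall change comes to a -44.2 kcal/mol reaction energy between the separate, relaxed molecules of the two sides, in electronic energy at ωB97M-V/def2-TZVP//B3LYP-D3(BJ)/def2-SVP in the gas phase. The climb within the complex comes to a barrier of 5.4 kcal/mol above the complex of the two partners, in electronic energy at ωB97M-V/def2-TZVP//B3LYP-D3(BJ)/def2-SVP in the gas phase. For the same saddle point the calculation gives a barrier of -4.0 kcal/mol above the separated molecules, in electronic energy at ωB97M-V/def2-TZVP//B3LYP-D3(BJ)/def2-SVP in the gas phase; the blind forecast of 9.0 kcal/mol for the barrier in electronic energy above the separated molecules at ωB97M-V/def2-TZVP//B3LYP-D3(BJ)/def2-SVP in the gas phase came out 13.0 kcal/mol too high. The minus sign means that the saddle point lies below the separated molecules, which first bind to a complex 9.4 kcal/mol below them. The electronic distortion energy of partner B at B3LYP-D3(BJ)/def2-SVP in the gas phase, 15.0 kcal/mol, is larger than that of partner A, 3.0 kcal/mol. The two partners in these shapes then meet with an electronic interaction energy of -26.5 kcal/mol between the two distorted partners at the transition state at B3LYP-D3(BJ)/def2-SVP in the gas phase.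

The geometry of the saddle point comes next, and it has a C4-C5 distance of 2.70 Å at the transition state; the forecast of 2.50 Å for C4-C5 came out 0.20 Å too short. The other forming bond shows an N6-C9 distance of 1.89 Å; the forecast of 2.05 Å for N6-C9 came out 0.16 Å too long. The product end of the path has a C4-C5 distance of 1.56 Å at the product end of the path and an N6-C9 distance of 1.45 Å. Bond orders are Wiberg bond orders in the IAO basis and charges are IAO charges, at B3LYP-D3(BJ)/def2-SVP. Between the partners, partner A has given up 0.30 e of charge at the transition state, and partner B has taken up 0.30 e of charge at the transition state. The motion across the saddle point is described by one figure: of the stretching of the two forming bonds in the imaginary mode, N6-C9 makes up 92%. The two bonds drawn double in the reactants show a C4-N3 bond order of 1.56 at the transition state and a C5-C9 bond order of 1.35. The forming bonds show a C4-C5 bond order of 0.12 and an N6-C9 bond order of 0.51. C4-C5 stands at 11% of its change in bond order, and N6-C9 stands at 49% of its change in bond order. On average the two forming bonds stand at 30% of their change in bond order, and the blind forecast that the transition state would be early holds: this is an early transition state.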